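Look first at what the drawing tells you. The reactant is `C=[C:4]([CH:5]=O)[C:8](=O)[NH:6]N`. C4 is the substituted carbon of a terminal alkene, and it carries two carbonyl groups. One is the aldehyde carbon C5. The other is C8, the carbonyl carbon of a hydrazide, and C8 is bonded to N6, which bears one hydrogen and the terminal amino group. The products are `C=[C:4]=[C:8]=O` and `N[NH:6][CH:5]=O`.

Which bonds must change? N6-C5 forms. C4-C5 breaks. N6-C8 breaks. The formyl group moves from carbon to nitrogen, and what remains of the skeleton leaves as a cumulene with a terminal oxygen. Count the reacting atoms, C4, C5, N6 and C8: they make a ring of four atoms in the transition state.

What would you expect from the structures alone? A forecaster who saw no number reasoned that the lone pair on N6 would reach for the aldehyde carbon C5 as the natural opening move. It reasoned that C5 would take on tetrahedral character before anything is lost, so that N6-C5 should change before C4-C5. The forecaster pictured the path as an addition part followed by a fragmentation part around a single saddle point. The forecaster argued that the bond breaking would trail and that the products should be much less stable than the reactant, so the transition state was expected to be late. For the height, the forecaster thought that a four-centre arrangement, strong polar bonds to break and an energy-rich cumulated ketene as product should push the barrier up.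

Now walk along the path with me. Two conventions come in here: the level is B3LYP-D3(BJ)/def2-SVP in the gas phase and the energies are given in electronic energy, unless something else is named; a barrier is counted from the minimum at the reactant end of the path, and bond orders are Wiberg bond orders in the IAO basis.

Where do the three bonds stand near the start of the stretch? Watch the distance between N6 and C5 beside the two bonds that are still in place: 26% into the stretch of the path in which the bonds change, the electronic energy at B3LYP-D3(BJ)/def2-SVP in the gas phase stands at 25.5 kcal/mol above the minimum at the reactant end of the path; N6-C5 is 2.23 Å long (bond order 0.13), C4-C5 is 1.55 Å long (0.94), N6-C8 is 1.41 Å long (1.06).

Where does the top come? The calculation places it so that the transition state comes at 65% of the stretch of the path in which the bonds change. On the position: the blind forecast that the transition state would be late does not hold: judged by how far the bond changes have come, the transition state is central.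

Next, ask how the new bond and the carbon-carbon bond share the work. For the new bond, N6-C5 reaches half of its change at 54% of the stretch of the path in which the bonds change, and for its partner, C4-C5 reaches half of its change at 56% of that stretch. On the sequence: the blind forecast that N6-C5 would change before C4-C5 along the path does not hold: along the path N6-C5 and C4-C5 change together. On the shape of the path: the forecast that the path would run in two stages does not hold: the path runs in one stage.

How high is the top? The calculation gives a barrier of 64.7 kcal/mol in electronic energy above the minimum at the reactant end of the path at B3LYP-D3(BJ)/def2-SVP in the gas phase. A single-point energy on the same geometry gives a barrier of 65.9 kcal/mol in electronic energy above the minimum at the reactant end of the path at ωB97M-V/def2-TZVP//B3LYP-D3(BJ)/def2-SVP in the gas phase. On the height: the blind forecast of 48.0 kcal/mol for the barrier in electronic energy above the minimum at the reactant end of the path at B3LYP-D3(BJ)/def2-SVP in the gas phase came out 16.7 kcal/mol too low.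

Finally, go to the product end of the stretch and look at the same three bonds again, now with the two fragments in view: 100% into the stretch of the path in which the bonds change, the electronic energy at B3LYP-D3(BJ)/def2-SVP in the gas phase stands at 45.7 kcal/mol above the minimum at the reactant end of the path; N6-C5 is 1.38 Å long (bond order 1.15), C4-C5 is 2.78 Å long (0.02), N6-C8 is 2.34 Å long (0.09).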